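`CC[C@@:3]1(c2ccccc2Cl)[CH2:4][C:8](=O)[O:2]1>>CC[C:3](c1ccccc1Cl)=[CH2:4].O=[C:8]=[O:2]`

`CC[C@@:3]1(c2cc(F)cc(F)c2)[CH2:4][C:8](=O)[O:2]1>>CC[C:3](c1cc(F)cc(F)c1)=[CH2:4].O=[C:8]=[O:2]`

Each of the two reactions drawn here, read from left to right, is a loss of carbon dioxide from a beta-lactone ([2+2] cycloreversion to an alkene).

The single change between the two structures is the aryl group on C3: the 2-chlorophenyl member carries a 2-chlorophenyl group at that atom, and the 3,5-difluorophenyl member carries a 3,5-difluorophenyl group. Each reactant is built on a four-membered lactone ring. The ring atoms run in the order C3, C4, C8, O2: C3 is a quaternary stereocentre bearing an ethyl group and the aryl group, C4 is a methylene carbon, C8 is the carbonyl carbon with its exocyclic oxygen, and O2 is the ring oxygen. In both members two ring bonds break, C4-C8 and C3-O2, and no bond forms between atoms that were apart. C3-C4 rises to a double bond, and O2-C8 rises to a double bond. The aryl group stands directly on C3, an atom of a breaking bond. In the 2-chlorophenyl member the chlorine sits on a ring carbon adjacent to the one bonded to C3, three bonds from C3. In the 3,5-difluorophenyl member the two fluorines sit at ring positions three and five, each four bonds from C3. The products are carbon dioxide, made up of C8, O2 and the carbonyl oxygen, and an alkene in which C3 bears the ethyl and aryl groups and C4 is a terminal methylene carbon.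

Two barriers that lie 1.0 kcal/mol or less apart count as too close to call; either member's barrier starts from the reactant at its lowest located minimum; one set of geometries, from B3LYP-D3(BJ)/def2-SVP, serves both levels; the numbers compared are electronic energies in the gas phase. At B3LYP-D3(BJ)/def2-SVP the calculation gives 35.8 kcal/mol for the 2-chlorophenyl member and 34.0 kcal/mol for the 3,5-difluorophenyl member: the 3,5-difluorophenyl member has the lower barrier, by 1.8 kcal/mol. The 2-chlorophenyl member's barrier stands at 32.2 kcal/mol and the 3,5-difluorophenyl member's at 30.1 kcal/mol at B3LYP-D3(BJ)/def2-TZVP; the 3,5-difluorophenyl member's is the lower by 2.1 kcal/mol. Set against B3LYP-D3(BJ)/def2-SVP, B3LYP-D3(BJ)/def2-TZVP moves the 2-chlorophenyl member's barrier by -3.6 kcal/mol and the 3,5-difluorophenyl member's by -3.9 kcal/mol; the gap between the two, counted as the 3,5-difluorophenyl member's barrier less the 2-chlorophenyl member's, changes from -1.8 kcal/mol to -2.1 kcal/mol, by 0.3 kcal/mol. With 196 pairs of 106 reactions of this class counted, the same change of level moves a barrier by 3.4 kcal/mol in the median and a pair's gap by 0.5 kcal/mol, sizes without sign; eight of ten gaps move by 1.0 kcal/mol or less; among the 151 pairs with a called gap at B3LYP-D3(BJ)/def2-SVP the order is the same at B3LYP-D3(BJ)/def2-TZVP for 140, the other way round for none and too close to call for 11; this pair is among those counted. Where a further pair of the class comes in, the gap at B3LYP-D3(BJ)/def2-TZVP is estimated as the gap at B3LYP-D3(BJ)/def2-SVP, plus or minus 1.0 kcal/mol in eight cases of ten; the barriers themselves move at least twice as far: 3.4 kcal/mol in the median against 0.5 kcal/mol; the 1.0 kcal/mol comes from the spread of the gaps' moves and says nothing of the error of either level. Worked on this pair: a move of 0.3 kcal/mol, within the allowance of 1.0 kcal/mol; the 3,5-difluorophenyl member has the lower barrier at B3LYP-D3(BJ)/def2-SVP and at B3LYP-D3(BJ)/def2-TZVP alike: the order holds.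

How often such an estimate holds was counted on some computed cases of the class; for further cases it may hold less often.

With the geometries unchanged, a better level, ωB97M-V/def2-TZVP, gives barriers of 41.3 kcal/mol for the 2-chlorophenyl member and 40.2 kcal/mol for the 3,5-difluorophenyl member.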